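`C[C:1](N)=[O:6].C[CH:2]1C[N:4]1O`

The bonds to be made are N4-C1 and C2-O6, and the bond to be broken is C2-N4, all in one drawn step: `C[C:1](N)=[O:6].C[CH:2]1C[N:4]1O>>C[C:1]1(N)[O:6][CH:2](C)C[N:4]1O`. What is called its class here: steps of two public data sets, computed anew, whose bonds form, break and change in order between the same elements and in the same pattern as this one's.

The left-hand molecule, `C[C:1](N)=[O:6]`, is acetamide. Its carbonyl carbon C1 carries a methyl group and an amino group and is double-bonded to O6. The other molecule, `C[CH:2]1C[N:4]1O`, is an aziridine: a three-membered ring of N4, C2 and a methylene carbon. N4 carries a hydroxy group, and C2 carries a methyl group and one hydrogen. Both molecules are neutral as drawn, and neither holds a charged atom.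

N4 forms a new bond to C1, and O6 forms a new bond to C2. C2-N4 breaks, which opens the three-membered ring, and C1-O6 drops to a single bond. No hydrogen changes its place in the drawn structures, and the amino group, both methyl groups and the hydroxy group stay on the atoms that held them. The methylene carbon keeps its bonds to C2 and N4. At the saddle point the reacting atoms C1, O6, C2 and N4 form a ring of four atoms. The product, `C[CH:2]1C[N:4](O)[C:1](C)(N)[O:6]1`, is one neutral molecule with a new five-membered ring of C1, O6, C2, the methylene carbon and N4, and C1 now bears O6, N4, the amino group and the methyl group.

On geometries from B3LYP-D3(BJ)/def2-SVP throughout: electronic energies in the gas phase, with barriers from the separated molecules. Between M06-2X/def2-TZVP and ωB97M-V/def2-TZVP this step's barrier moves by -3.5 kcal/mol: from 58.9 kcal/mol to 55.4 kcal/mol. In its class, 121 steps computed alike, the same change comes to -1.0 kcal/mol in the median and to between -2.4 kcal/mol and -0.1 kcal/mol in eight of ten: this step lies under the lower end of that span. What to allow for on a next step of this class computed alike: 1.4 kcal/mol around the barrier at M06-2X/def2-TZVP with the class's median added, as in eight of ten or more of these steps. On this step itself 58.9 kcal/mol with the median added gives 57.9 kcal/mol, 2.5 kcal/mol from the 55.4 kcal/mol at ωB97M-V/def2-TZVP: outside that allowance; without the median added the miss is 3.5 kcal/mol; this step is one of the 121 steps counted.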